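`CC(=O)[N-:2]/[N+:9](C)=[N:8]/C.FC(F)(F)[C:3]#[CH:7]`

I start with the ring of atoms in which the bonds change: N2, N9, N8, C7 and C3. At the saddle point these five reacting atoms form a ring. The step drawn here, read from left to right, is a 1,3-dipolar cycloaddition of an azimine to an alkyne.

I read the partners off the drawing. In `C/[N:8]=[N+:9](\C)[N-:2]C(C)=O` the chain runs from N2, which carries the acetyl group and the formal minus charge, through N9, which carries a methyl group and the formal plus charge, to N8, which carries the other methyl group. In `[CH:7]#[C:3]C(F)(F)F` the triple bond joins C3, which carries the trifluoromethyl group, to C7, which carries the hydrogen. Two bonds form: N8-C7 and N2-C3. N8-N9 drops to a single bond. C7-C3 is a triple bond in the alkyne and a double bond in `CC(=O)N1C(C(F)(F)F)=CN(C)N1C`.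

Now I fix the geometry. The saddle point and the minima on both sides were optimised at B3LYP-D3(BJ)/def2-SVP. Every other level here is a single point on those geometries. What does each of those levels do to the barrier? What barrier stands at each level? And what reaction energy?

For the energies, the level is B3LYP-D3(BJ)/def2-SVP in the gas phase and the energies are given in electronic energy, unless something else is named; a barrier is counted from the separated molecules.

I begin with a change of basis set alone. Going from B3LYP-D3(BJ)/def2-SVP to B3LYP-D3(BJ)/6-31G(d)//B3LYP-D3(BJ)/def2-SVP, in electronic energy in the gas phase, moves the barrier, counted from the separated molecules, by 0.0 kcal/mol, which counts as about the same. Now a second basis set, with the same functional. Going from B3LYP-D3(BJ)/def2-SVP to B3LYP-D3(BJ)/def2-TZVP//B3LYP-D3(BJ)/def2-SVP, in electronic energy in the gas phase, raises the barrier, counted from the separated molecules, by 6.2 kcal/mol. Next comes another functional, with two basis sets in turn. Going from B3LYP-D3(BJ)/def2-SVP to M06-2X/6-311+G(d,p)//B3LYP-D3(BJ)/def2-SVP, in electronic energy in the gas phase, raises the barrier, counted from the separated molecules, by 4.3 kcal/mol. Going from B3LYP-D3(BJ)/def2-SVP to M06-2X/6-31G(d)//B3LYP-D3(BJ)/def2-SVP, in electronic energy in the gas phase, raises the barrier, counted from the separated molecules, by 2.1 kcal/mol. I end with a third functional. Going from B3LYP-D3(BJ)/def2-SVP to ωB97X-D/def2-SVP//B3LYP-D3(BJ)/def2-SVP, in electronic energy in the gas phase, raises the barrier, counted from the separated molecules, by 2.4 kcal/mol.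

Now the barriers themselves, level by level. In the calculation, the barrier in electronic energy above the separated molecules in the gas phase, always with the saddle point and the minima on both sides as optimised at B3LYP-D3(BJ)/def2-SVP, comes to 3.4 kcal/mol at B3LYP-D3(BJ)/def2-SVP, 3.4 kcal/mol at B3LYP-D3(BJ)/6-31G(d), 9.6 kcal/mol at B3LYP-D3(BJ)/def2-TZVP, 7.7 kcal/mol at M06-2X/6-311+G(d,p), 5.5 kcal/mol at M06-2X/6-31G(d) and 5.8 kcal/mol at ωB97X-D/def2-SVP.

The step closes the ring, and I want its energy at each level too. The computed step has a reaction energy in electronic energy between the separate, relaxed molecules of the two sides at B3LYP-D3(BJ)/def2-SVP in the gas phase that comes to -69.7 kcal/mol. The two changes of basis set give a reaction energy in electronic energy between the separate, relaxed molecules of the two sides at B3LYP-D3(BJ)/6-31G(d)//B3LYP-D3(BJ)/def2-SVP in the gas phase that comes to -68.1 kcal/mol and a reaction energy in electronic energy between the separate, relaxed molecules of the two sides at B3LYP-D3(BJ)/def2-TZVP//B3LYP-D3(BJ)/def2-SVP in the gas phase that comes to -58.8 kcal/mol. The second functional gives a reaction energy in electronic energy between the separate, relaxed molecules of the two sides at M06-2X/6-311+G(d,p)//B3LYP-D3(BJ)/def2-SVP in the gas phase that comes to -67.7 kcal/mol and a reaction energy in electronic energy between the separate, relaxed molecules of the two sides at M06-2X/6-31G(d)//B3LYP-D3(BJ)/def2-SVP in the gas phase that comes to -73.0 kcal/mol. The third gives a reaction energy in electronic energy between the separate, relaxed molecules of the two sides at ωB97X-D/def2-SVP//B3LYP-D3(BJ)/def2-SVP in the gas phase that comes to -76.7 kcal/mol.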